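Start with what carries over: the iodopyridine, the alkene linking it to the bromopyridine, and the pyrrolidine ether at the far end all come through this step untouched, and the tert-butyl groups stay on their bipyridine. Here is the step, an aryl bromide meeting a copper methoxide complex: `Ic1ncc(OC[C@@H]2CCCN2)cc1/C=C/c1ccn[c:4]([Br:3])c1.[Cu:1]<-1([O:2]C)<-[n]2ccc(cc2-c2[n]1ccc(c2)C(C)(C)C)C(C)(C)C>>[Cu:1]<-1([O:2]C)([Br:3])(<-[n]2c(-c3cc(C(C)(C)C)cc[n]13)cc(cc2)C(C)(C)C)[c:4]1nccc(c1)/C=C/c1cc(cnc1I)OC[C@@H]1CCCN1`. In kind, the step is an oxidative addition of an aryl halide to a neutral copper complex. Reading the metal first: at the start Cu1 bears di-tert-butylbipyridine and methoxide. OrbMol v2 (a neural network potential) provided both geometries and energies. At the start the two drawn molecules form one complex. At the start the aryl halide lies beside the complex and is not bound to Cu1, so the barrier holds its whole approach. On the aryl side, C4 belongs to the pyridine ring, is bonded to the ring nitrogen and carries Br3. As the drawing has it, Cu1-C4 and Cu1-Br3 form while C4-Br3 breaks.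

The forecaster was given the drawing, the kind of step, the method and a note on the starting form, and no number. The forecaster read the metal as electron-rich, and it reasoned that the strongly donating methoxide pushed up the filled metal orbitals and favoured electron transfer into the carbon-bromine antibonding orbital, while the tert-butyl groups, far from copper, added only a little. It still judged the step costly, as copper holds its d electrons tightly and resists losing them. It reasoned that the electron-poor pyridine helped, with the nitrogen next to C4 lowering the acceptor orbital, weakening C4-Br3 and steadying the new metal-carbon bond, and it expected the distant iodopyridine, alkene and pyrrolidine to matter little beyond the starting contact. It also judged that a bound start with dispersion contact offset little of the barrier and that the gas-phase treatment gave a polar saddle no help, both nudging the figure upward. For the end it expected a crowded, electron-depleted metal whose new Cu1-C4 and Cu1-Br3 bonds only partly repaid the broken C4-Br3, leaving the step uphill. From that costly, uphill profile the forecaster reasoned toward a fairly late saddle shared among Cu1, C4 and Br3, with Cu1-C4 almost formed and C4-Br3 stretched well past its normal length.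

Now the calculation. OrbMol v2 was fitted to ωB97M-V/def2-TZVPD, and a small network trained at that level on like steps corrected the electronic energies. The complex was taken as a singlet at all three points. Gas-phase electronic energy is meant, counted from the first minimum, unless said otherwise. The path climbs to a saddle point 38.6 kcal/mol above the start in electronic energy. The barrier is counted from one conformer and arrangement of the partners, and a lower one may exist. That top also carries a free energy barrier of 36.0 kcal/mol at 298 K and one atmosphere (low modes after Grimme). Thermal terms come from the uncorrected potential. The electronic energies hold no zero-point energy. The guess for the barrier in electronic energy, 30.0 kcal/mol, turned out 8.6 kcal/mol too low.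

Then the end of the path. The second minimum sits 27.5 kcal/mol above the first in electronic energy. In free energy at 298 K the end lies at 23.5 kcal/mol against the start. The guess for the end minus the start in electronic energy, 10.0 kcal/mol, proved 17.5 kcal/mol too low. The finish then faces a barrier that comes to 11.1 kcal/mol in electronic energy for the way back.

On to the geometry around copper. At the outset C4-Br3 is 1.91 Å, at the top 2.23 Å, at the finish 3.07 Å. Cu1-C4 is 2.04 Å at the top and 1.88 Å at the finish. At the top Cu1-Br3 is 2.41 Å, at the finish 2.33 Å. The angle C4-Cu1-Br3 is 60° at the top and 93° at the finish. Cu1-O2 is 1.92 Å at the top and 1.85 Å at the finish. The guess of 1.97 Å for Cu1-C4 at the transition state ended up 0.07 Å too short. The guess of 2.12 Å for C4-Br3 at the saddle point proved 0.11 Å too short. Only this one step of the cycle was computed. Copper holds one nitrogen of the chelating ligand only loosely at the end of this step.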